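Take the two partners as they are drawn, and ask what sits on each atom that is going to react. The reaction is `[CH2:1]=[NH+:3][CH2-:5].FC(F)(F)C[C:9]#[CH:2]>>FC(F)(F)C[C:9]1=[CH:2][CH2:1][NH:3][CH2:5]1`. On the left you have three heavy atoms in a row. C1 is a methylene end, joined by a double bond to N3. N3 carries one hydrogen and a formal positive charge. C5, on the other side of N3, is a methylene end with a formal negative charge. On the right you have an alkyne, and its two ends differ. C2 carries one hydrogen. C9 carries a methylene group, and on that methylene group sits the trifluoromethyl group.

Now pair the ends up, as the labels do. What joins what? C1 meets C2, and C5 meets C9, so two bonds form: C1-C2 and C5-C9. C1-N3 drops to a single bond, and C2-C9 drops to a double bond. Count the ring in the drawn product, `FC(F)(F)CC1=CCNC1`: it has five members, four carbons and one nitrogen. Both formal charges are gone there, and the nitrogen still carries its hydrogen.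

As drawn, from left to right, this step is a 1,3-dipolar cycloaddition of an azomethine ylide to an alkyne.

The drawing stops there, and the path takes over. For the numbers that come, the level is B3LYP-D3(BJ)/def2-SVP in the gas phase, the energies are given in electronic energy and a barrier is counted from the complex of the two partners, unless something else is named. Charges are IAO charges and bond orders are Wiberg bond orders in the IAO basis.

Keep your eye on the pairs C1 and C2, C5 and C9. 1% into the stretch of the path in which the bonds change, the electronic energy at B3LYP-D3(BJ)/def2-SVP in the gas phase stands at 1.3 kcal/mol above the complex of the two partners; C1-C2 is 2.79 Å long (bond order 0.08), C5-C9 is 2.80 Å long (0.07).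

Where on this stretch does the transition state stand? The transition state lies at 24% of the stretch of the path in which the bonds change. How high is it? You get a barrier that comes to 2.5 kcal/mol above the complex of the two partners, in electronic energy at B3LYP-D3(BJ)/def2-SVP in the gas phase. Right beside it stands a barrier that comes to 3.3 kcal/mol above the complex of the two partners, in electronic energy at ωB97M-V/def2-TZVP//B3LYP-D3(BJ)/def2-SVP in the gas phase.

How far have the two new bonds come at that point? Early or late is judged here by the bond orders: on average the two forming bonds have come 17% of their way at the transition state (early under 40%, late over 60%), which makes it early; the place on the way, in per cent of the stretch, is a second measure. Does one of them stand ahead of the other there? C1-C2 and C5-C9 are about equally far along at the transition state. And over the whole path, do C1-C2 and C5-C9 change together or one after the other? Along the path C1-C2 and C5-C9 change together.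

Look again at C1-C2 and C5-C9. 77% into the stretch of the path in which the bonds change, the electronic energy at B3LYP-D3(BJ)/def2-SVP in the gas phase stands at 35.8 kcal/mol below the complex of the two partners; C1-C2 is 1.88 Å long (bond order 0.83), C5-C9 is 1.90 Å long (0.80). The path goes on beyond the point at 77% of that stretch: the energy there is still 44.4 kcal/mol above the minimum at the product end of the path. For the whole step the calculation finds a reaction energy of -80.2 kcal/mol between the minima at the two ends of the path, in electronic energy at B3LYP-D3(BJ)/def2-SVP in the gas phase.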